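`Cc1ccc([N:6]=[N+:8]=[N-:7])cc1.COC(=O)C[C:9]#[CH:2]`

Two bonds to make, N6-C2 and N7-C9, in `Cc1ccc([N:6]=[N+:8]=[N-:7])cc1.COC(=O)C[C:9]#[CH:2]>>COC(=O)C[c:9]1[n:7][n:8][n:6](-c2ccc(C)cc2)[cH:2]1`. No drawn bond breaks outright. On the azide, N6 carries the para-methylphenyl ring, N8 is the central nitrogen with the formal plus charge, and N7 is the outer nitrogen with the formal minus charge. On the alkyne, C2 is the terminal carbon with its hydrogen, and C9 is the inner carbon, joined through a methylene to the methyl ester. So N6 gets bonded to the carbon with the hydrogen, and N7 to the carbon with the ester arm. C2-C9 is a triple bond in the alkyne and a ring bond in the product. N6-N8 and N8-N7 are drawn double in the azide and are ring bonds in the product. The product carries a five-membered ring of three nitrogens and two carbons.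

The step drawn here, read from left to right, is a 1,3-dipolar cycloaddition of an azide to an alkyne.

Open points for later me: how high is the climb to the saddle point, what does that number become when the energy method changes on the same structures, and where does the step land?

Now the energies. Here the level is ωB97M-V/def2-TZVP//B3LYP-D3(BJ)/def2-SVP in the gas phase, energies are told in electronic energy and a barrier is measured from the separated molecules, save where something else is named. For this saddle point, the calculation gives a barrier that comes to 19.9 kcal/mol in electronic energy above the separated molecules at ωB97M-V/def2-TZVP//B3LYP-D3(BJ)/def2-SVP in the gas phase.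

Same saddle point now, same structures, and only the energy method varies. Side by side, keeping the structures of the saddle point and of the minima on both sides as B3LYP-D3(BJ)/def2-SVP gave them, the barrier in electronic energy above the separated molecules in the gas phase is 14.3 kcal/mol at B3LYP-D3(BJ)/def2-SVP, 14.3 kcal/mol at PBE0-D3(BJ)/def2-SVP, 19.8 kcal/mol at ωB97X-D/6-311+G(d,p) and 19.9 kcal/mol at ωB97M-V/def2-TZVP.

Next, each shift against the level that made the geometries. For the first comparison, going from B3LYP-D3(BJ)/def2-SVP to PBE0-D3(BJ)/def2-SVP//B3LYP-D3(BJ)/def2-SVP, in electronic energy in the gas phase, moves the barrier, counted from the separated molecules, by 0.0 kcal/mol: the two values count as about the same. For the second, going from B3LYP-D3(BJ)/def2-SVP to ωB97X-D/6-311+G(d,p)//B3LYP-D3(BJ)/def2-SVP, in electronic energy in the gas phase, raises the barrier, counted from the separated molecules, by 5.5 kcal/mol.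

Where does the step lead? The path shows a reaction energy of -65.5 kcal/mol in electronic energy between the minima at the two ends of the path at B3LYP-D3(BJ)/def2-SVP in the gas phase. The step also has a reaction energy of -68.1 kcal/mol in electronic energy between the minima at the two ends of the path at ωB97M-V/def2-TZVP//B3LYP-D3(BJ)/def2-SVP in the gas phase.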